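`CC(=O)/[CH:1]=[N+:4](\C)[CH2-:2].C/[CH:8]=[CH:3]/OC(F)(F)F`

What changes in the addition of a dipole to an alkene when the group on C1 of the dipole is acetyl in one member and vinyl in the other?

The acetyl member is drawn as `CC(=O)/[CH:1]=[N+:4](\C)[CH2-:2].C/[CH:8]=[CH:3]/OC(F)(F)F>>CC(=O)[C@H:1]1[N:4](C)[CH2:2][C@H:8](C)[C@H:3]1OC(F)(F)F`, and the vinyl member as `C=C/[CH:1]=[N+:4](\C)[CH2-:2].C/[CH:8]=[CH:3]/OC(F)(F)F>>C=C[C@H:1]1[N:4](C)[CH2:2][C@H:8](C)[C@H:3]1OC(F)(F)F`. In each dipole, C1 is doubly bonded to N4, which bears the positive formal charge and a methyl group, and C2 is a methylene end with the negative formal charge. The alkene has a methyl group on C8 and a trifluoromethoxy group on C3. Two bonds form, C1-C3 and C2-C8, and C3-C8 and C1-N4 each drop to a single bond. A ring of five atoms closes: C1, N4, C2, C8 and C3. The two members differ in the group on C1 and in nothing else, and C1 is an atom that gains a bond. The changed group therefore sits directly on a reacting atom.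

Three questions are open. What happens to the barrier? Which new bond responds to the change? Does the end of the step respond as well?

Unless something else is named, barriers are counted from the separated molecules and given in electronic energy, in the gas phase, at ωB97M-V/def2-TZVP//B3LYP-D3(BJ)/def2-SVP. In the calculation, from the vinyl member to the acetyl member the barrier in electronic energy above the separated molecules at ωB97M-V/def2-TZVP//B3LYP-D3(BJ)/def2-SVP in the gas phase goes up by 5.4 kcal/mol, from -0.4 kcal/mol to 5.0 kcal/mol.

Now the two transition states. The acetyl member has an exo transition state (with its carbonyl group turned s-cis to the reacting C1-N4 double bond), and the vinyl member an exo one. Endo and exo go by the alkene's methyl group here, and not by its ether group. By bond order is meant the Wiberg bond order in the IAO basis, at B3LYP-D3(BJ)/def2-SVP.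

How far has the bond at the changed atom come? The share of its change in bond order that C1-C3 has made at the transition state of the vinyl member, 24%, and that at the transition state of the acetyl member, 26%, are about the same.

And the bond at the other end of the dipole? The share of its change in bond order that C2-C8 has made at the transition state of the acetyl member, 35%, is larger than that at the transition state of the vinyl member, 28%. Within the vinyl member, at the transition state of the vinyl member, C2-C8 and C1-C3 are about equally far along. Across the pair of new bonds, the two forming bonds have made 31% of their change in bond order on average at the transition state of the acetyl member, and the two forming bonds have made 26% of their change in bond order on average at the transition state of the vinyl member.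

How evenly do the two bonds change? The synchronicity at the transition state of the acetyl member, 0.85, is smaller than that at the transition state of the vinyl member, 0.92. As for the place of the saddle point on the path, the transition state is early in both members.

Where does each step end? The reaction energy in electronic energy between the separate, relaxed molecules of the two sides at ωB97M-V/def2-TZVP//B3LYP-D3(BJ)/def2-SVP in the gas phase for the acetyl member, -61.4 kcal/mol, is higher than that for the vinyl member, -70.5 kcal/mol.

A second pair of barriers closes the answer: the barrier in electronic energy above the separated molecules at B3LYP-D3(BJ)/def2-SVP in the gas phase for the acetyl member, 0.9 kcal/mol, is higher than that for the vinyl member, -2.4 kcal/mol.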